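Look at the molecule on the left, `C[n:6]1[n:2][n:1][c:3](-c2ccccc2C=O)[n:9]1`, and tell me what you see around the reacting atoms. What sits on N6? A methyl group. What sits on C3? A benzene ring, and the ring carbon next to the point of attachment bears an aldehyde group. The heterocycle itself is a five-membered ring of four nitrogens and one carbon. Walk around it and you find N6 bonded to N2, N2 to N1, N1 to C3, C3 to N9, and N9 back to N6. N1, N2 and N9 carry no substituent. Here is the whole step as drawn: `C[n:6]1[n:2][n:1][c:3](-c2ccccc2C=O)[n:9]1>>C[N-:6][N+:9]#[C:3]c1ccccc1C=O.[N:2]#[N:1]`. As drawn, from left to right, this step is a loss of dinitrogen from a 2,5-disubstituted tetrazole to a nitrile imine. Which bonds change? Two bonds break: C3-N1 and N6-N2. Both lie in the ring. With them gone, the ring is open, and N1 and N2 leave as one molecule, `[N:2]#[N:1]`, in which N2-N1 is a triple bond. What is new in the other product, `C[N-:6][N+:9]#[C:3]c1ccccc1C=O`? C3-N9 is drawn there as a triple bond, N9 bears a formal positive charge, and N6 bears a formal negative charge. N6 keeps its methyl group and remains attached to N9, C3 keeps its benzene ring, and the aldehyde group takes part in none of the bond changes as drawn. Geometries from B3LYP-D3(BJ)/def2-SVP; on them electronic energies in the gas phase, barriers from the reactant at its lowest located minimum. At B3LYP-D3(BJ)/def2-SVP this step's barrier is 44.3 kcal/mol, at B3LYP-D3(BJ)/def2-TZVP 40.4 kcal/mol: a move by -3.9 kcal/mol. The 125 steps of its class computed alike show -3.5 kcal/mol in the median for that change, eight of ten between -3.8 kcal/mol and -3.2 kcal/mol: this step lies under the lower end of that span. For a next step of this class computed alike: add the class's median to the barrier at B3LYP-D3(BJ)/def2-SVP and allow for 0.3 kcal/mol: so near the sum came to the barrier at B3LYP-D3(BJ)/def2-TZVP in eight of ten or more of these steps. This step's own sum, 40.8 kcal/mol, misses its barrier at B3LYP-D3(BJ)/def2-TZVP by 0.4 kcal/mol: more than the allowance.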